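I start with the drawing: `C[CH:3]=[N+:2]=[N-:9].Fc1cc(F)cc(C[C:1]#[CH:5])c1>>C[C@@H:3]1[N:2]=[N:9][C:1](Cc2cc(F)cc(F)c2)=[CH:5]1`. C3 carries a methyl group and one hydrogen. C5 is the open end of the triple bond, with its own hydrogen. C1 carries a methylene group, and that group leads to a benzene ring with two fluorines. N9 is the outer nitrogen of the diazo unit, and N2 is the middle one.

The step drawn here, read from left to right, is a 1,3-dipolar cycloaddition of a diazo compound to an alkyne.

Two bonds form: C3-C5 and N9-C1. The product is a ring of five atoms. I commit to that ring and move on to the energy.

The forecaster reasoned that the methyl group on C3 would lower the barrier a little. The forecaster expected the fluorinated ring to change neither barrier nor reaction energy much. The forecaster reasoned that the step should be strongly exothermic because two pi bonds would give way to two new single bonds.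

How high is the climb? I fix the convention now: the setting, unless another is named: electronic energy, ωB97M-V/def2-TZVP//B3LYP-D3(BJ)/def2-SVP, the gas phase, with a barrier measured from the separated molecules. The calculation gives a 13.7 kcal/mol barrier above the separated molecules, in electronic energy at ωB97M-V/def2-TZVP//B3LYP-D3(BJ)/def2-SVP in the gas phase. On the height of the climb, the blind forecast of 16.0 kcal/mol for the barrier in electronic energy above the separated molecules at ωB97M-V/def2-TZVP//B3LYP-D3(BJ)/def2-SVP in the gas phase turned out 2.3 kcal/mol too high.

Now I change the kind of energy. Zero-point energy comes next, with a 14.8 kcal/mol barrier above the separated molecules, in electronic energy with zero-point energy at ωB97M-V/def2-TZVP//B3LYP-D3(BJ)/def2-SVP in the gas phase.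

The enthalpy of activation is the heat content of the saddle point minus that of the separated molecules, with thermal terms included. Enthalpy brings a 14.3 kcal/mol barrier above the separated molecules, in enthalpy at ωB97M-V/def2-TZVP//B3LYP-D3(BJ)/def2-SVP in the gas phase.

Free energy is my next stop, and there I land on a 26.6 kcal/mol barrier above the separated molecules, in free energy (harmonic, 1 atm) at ωB97M-V/def2-TZVP//B3LYP-D3(BJ)/def2-SVP in the gas phase. Treating the low modes after Grimme gives a 27.6 kcal/mol barrier above the separated molecules, in free energy (low modes after Grimme, 1 atm) at ωB97M-V/def2-TZVP//B3LYP-D3(BJ)/def2-SVP in the gas phase.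

Then I change the standard state. The harmonic treatment now gives a 24.7 kcal/mol barrier above the separated molecules, in free energy (harmonic, 1 M) at ωB97M-V/def2-TZVP//B3LYP-D3(BJ)/def2-SVP in the gas phase.

Now I keep the geometries and change the method. One set of structures, the saddle point and the minima on both sides as optimised at B3LYP-D3(BJ)/def2-SVP, gives a barrier in electronic energy above the separated molecules in the gas phase of 10.6 kcal/mol at B3LYP-D3(BJ)/def2-SVP, 15.2 kcal/mol at M06-2X/def2-TZVP, 13.5 kcal/mol at ωB97X-D/def2-SVP and 13.7 kcal/mol at ωB97M-V/def2-TZVP.

Solvent comes last. I begin with this case: going from the gas phase to a conductor-like polarizable continuum model of acetonitrile at B3LYP-D3(BJ)/def2-SVP, in electronic energy, raises the barrier, counted from the separated molecules, by 1.3 kcal/mol. The second case is this: going from the gas phase to the SMD (solvation model based on density) continuum model of acetonitrile at B3LYP-D3(BJ)/def2-SVP, in electronic energy, moves the barrier, counted from the separated molecules, by 0.6 kcal/mol: the two values count as about the same. Then I turn to the third: going from the gas phase to a conductor-like polarizable continuum model of toluene at B3LYP-D3(BJ)/def2-SVP, in electronic energy, moves the barrier, counted from the separated molecules, by 0.7 kcal/mol: the two values count as about the same. One case remains: going from the gas phase to the SMD (solvation model based on density) continuum model of toluene at B3LYP-D3(BJ)/def2-SVP, in electronic energy, moves the barrier, counted from the separated molecules, by 0.2 kcal/mol: the two values count as about the same.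

Now I follow the step to its end. The calculation has a -57.3 kcal/mol reaction energy between the minima at the two ends of the path, in electronic energy at ωB97M-V/def2-TZVP//B3LYP-D3(BJ)/def2-SVP in the gas phase. The step ends with a -59.8 kcal/mol reaction energy between the separate, relaxed molecules of the two sides, in electronic energy at ωB97M-V/def2-TZVP//B3LYP-D3(BJ)/def2-SVP in the gas phase. The blind forecast of -52.0 kcal/mol for the reaction energy in electronic energy between the separate, relaxed molecules of the two sides at ωB97M-V/def2-TZVP//B3LYP-D3(BJ)/def2-SVP in the gas phase turned out 7.8 kcal/mol too high.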